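`[CH2:4]=[N+:8]=[N-:2].COC(OC)[CH:1]=[C:3](C)C>>COC(OC)[C@H:1]1[N:2]=[N:8][CH2:4][C:3]1(C)C`

`[CH2:4]=[N+:8]=[N-:2].CC(C)C[CH:1]=[C:3](C)C>>CC(C)C[C@@H:1]1[N:2]=[N:8][CH2:4][C:3]1(C)C`

Each of the two reactions drawn here, read from left to right, is a 1,3-dipolar cycloaddition of a diazo compound to an alkene.

The single change between the two structures is the group on C1. In the dimethoxymethyl member that group is dimethoxymethyl, a carbon carrying one hydrogen and two methoxy groups; in the isobutyl member it is isobutyl, a methylene joined to a carbon with two methyl groups. Either way the group sits directly on a reacting atom: C1 gains a new bond. The rest of each alkene is the same: C1 carries one hydrogen and is double-bonded to C3, and C3 carries two methyl groups. The other partner in both is diazomethane, a chain of three heavy atoms: the methylene carbon C4, the central nitrogen N8 and the end nitrogen N2, with a formal plus charge on N8 and a formal minus charge on N2. Two bonds form in both members: C4-C3 and N2-C1. C3-C1 drops to a single bond, and so does C4-N8. N8-N2 is drawn double on both sides of the arrow. No bond breaks outright, and the two molecules end up as one. Each product is a five-membered ring of three carbons and two nitrogens, running C1, N2, N8, C4, C3 and back to C1. The ring keeps the two methyl groups on C3 and the varied group on C1, and C4 is now a ring methylene between N8 and C3.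

Electronic energy and the gas phase apply to every barrier here; one set of geometries, from B3LYP-D3(BJ)/def2-SVP, serves both levels; either member's barrier starts from the separated molecules; which barrier is the lower is said only for gaps over 1.0 kcal/mol.

At B3LYP-D3(BJ)/def2-SVP the calculation gives 13.6 kcal/mol for the dimethoxymethyl member and 17.4 kcal/mol for the isobutyl member: the dimethoxymethyl member has the lower barrier, by 3.8 kcal/mol.

At B3LYP-D3(BJ)/def2-TZVP one finds a barrier of 16.4 kcal/mol for the dimethoxymethyl member and of 20.0 kcal/mol for the isobutyl member: the dimethoxymethyl member has the lower barrier, by 3.6 kcal/mol.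

Set against B3LYP-D3(BJ)/def2-SVP, B3LYP-D3(BJ)/def2-TZVP moves the dimethoxymethyl member's barrier by +2.8 kcal/mol and the isobutyl member's by +2.6 kcal/mol: the gap (the isobutyl member's barrier less the dimethoxymethyl member's) goes from +3.8 kcal/mol to +3.6 kcal/mol and so moves by 0.2 kcal/mol.

For the 144 pairs counted in this class, which 164 reactions make up, a barrier's move has a median size of 2.4 kcal/mol, a gap's move one of 0.3 kcal/mol, and eight of ten gaps move by no more than 0.7 kcal/mol; 120 of the pairs have a gap that is called at B3LYP-D3(BJ)/def2-SVP: at B3LYP-D3(BJ)/def2-TZVP the order is kept in 115 of these, turned round in none and too close to call in 5; this pair is among those counted.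

Turning to a further pair of the class, the gap at B3LYP-D3(BJ)/def2-TZVP is usually found within 0.7 kcal/mol of the gap at B3LYP-D3(BJ)/def2-SVP; a single barrier is another matter: its median move, 2.4 kcal/mol, is at least twice the gap's, 0.3 kcal/mol; these numbers are on the change of level alone, not on how true either level is.

This pair's gap moves by 0.2 kcal/mol, within the allowance of 0.7 kcal/mol; and the order stands: the lower barrier is the dimethoxymethyl member's at B3LYP-D3(BJ)/def2-SVP and at B3LYP-D3(BJ)/def2-TZVP.

How often such an estimate holds was counted on some computed cases of the class; for further cases it may hold less often.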